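Which bonds change, and between which labelled atoms, in the step `C=C[CH:1]=[C:4]=O.CCO[CH:7]=[CH2:2]>>C=C[C@H:1]1[C:4](=O)[CH2:2][C@@H:7]1OCC`?

The step drawn here, read from left to right, is a [2+2] cycloaddition of a ketene with an alkene to a cyclobutanone.

In the ketene `C=C[CH:1]=[C:4]=O`, C1 carries a vinyl group and one hydrogen and is joined by a double bond to C4, and C4 carries a doubly bonded oxygen and no hydrogen. In the ether `CCO[CH:7]=[CH2:2]`, C7 carries an ethoxy group and one hydrogen, and C2 is the methylene end of the double bond C2-C7. Two bonds form. C1-C7 is a new bond between the carbon with the vinyl group and the carbon with the ethoxy group. C4-C2 is a new bond between the carbon with the oxygen and the methylene end. C1-C4 drops to a single bond, and C2-C7 drops to a single bond. The product `C=C[C@H:1]1[C:4](=O)[CH2:2][C@@H:7]1OCC` has a ring of four carbons, in which the ketone carbon C4 stands between C1 and C2. The vinyl and ethoxy groups sit on neighbouring ring carbons, C1 and C7, and both of these are drawn as stereocentres.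

The barriers told here are electronic energies, all at B3LYP-D3(BJ)/def2-SVP; barriers are heights above the separated molecules; a solvent model enters by single points alone, on the geometries optimised in the gas phase. From the gas phase to a conductor-like polarizable continuum model of acetonitrile this step's barrier goes from 10.0 kcal/mol to 4.9 kcal/mol: a change of -5.1 kcal/mol. Across the 72 steps counted in this class, this change of medium moves the barrier by -3.5 kcal/mol in the median; -5.8 kcal/mol to -1.8 kcal/mol covers eight of ten steps; this step belongs to those counted and lies within that span. As for a further step of this class, take 3.5 kcal/mol off its barrier in the gas phase to estimate the one in the conductor-like model of acetonitrile, in most cases within 2.3 kcal/mol, the span's greatest distance from the median; such a margin leaves the continuum model's own error aside; more than half of the median shift is margin here (2.3 kcal/mol of 3.5 kcal/mol): the direction carries to a further step, the size much less so. On the present step 10.0 kcal/mol less 3.5 kcal/mol comes out at 6.5 kcal/mol; the barrier computed in the conductor-like model of acetonitrile is 4.9 kcal/mol; the two lie 1.6 kcal/mol apart, inside the margin; had nothing been taken off, 5.1 kcal/mol would lie between the two.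

How often such an estimate holds was counted on some computed cases of the class; for further cases it may hold less often.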